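Question: what is each molecule on the two sides of this step, and which bonds are new and which are gone on the product side? The groups at the reacting atoms can be read from the drawing: `C1CO[B:4]([CH2:9][CH:7]=[CH2:1])O1.C1CC1[CH:3]=[O:8]>>C1CO[B:4]([O:8][C@@H:3](C2CC2)[CH2:1][CH:7]=[CH2:9])O1`. The step drawn here, read from left to right, is an allylboration of an aldehyde.

The left side holds two molecules. The first, `[CH2:1]=[CH:7][CH2:9][B:4]1OCCO1`, is an allyl boronic ester: B4 lies in a five-membered ring closed by an ethylene glycol unit through two oxygen atoms, and it carries the allyl group through the methylene carbon C9. In that group C9 is joined to C7, and C7 is joined to the methylene end C1 by a double bond. The second, `[O:8]=[CH:3]C1CC1`, is cyclopropanecarbaldehyde: its carbonyl carbon C3 carries a cyclopropyl ring and one hydrogen, and its carbonyl oxygen is O8.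

The right side holds one molecule, `[CH2:9]=[CH:7][CH2:1][C@@H:3]([O:8][B:4]1OCCO1)C1CC1`, a cyclic borate ester of a homoallylic alcohol. Two bonds are new there: C1-C3 joins the methylene end of the allyl group to the former carbonyl carbon, and B4-O8 joins boron to the former carbonyl oxygen. One bond is gone: C9-B4. C1-C7 drops to a single bond, C7-C9 rises to a double bond, and O8-C3 drops to a single bond. C9 is the methylene end of a vinyl group on the product side. B4 bears three oxygen atoms there, and C3 is drawn as a stereocentre.

A single level serves throughout, B3LYP-D3(BJ)/def2-SVP in the gas phase, for geometries and harmonic frequencies too; each reaction energy is the difference between the separate, relaxed molecules of the two sides: what the product side has, less what the reactant side has; in this class two molecules become one; 298.15 K, every species an ideal gas at 1 atm. This step's reaction energy is -40.4 kcal/mol in electronic energy and -22.7 kcal/mol in free energy: a correction of +17.7 kcal/mol. By itself the entropy term is +14.6 kcal/mol: of two molecules' translation and rotation only one molecule's is left in the product; zero-point energy and thermal enthalpy make up the other +3.1 kcal/mol of the correction. Over all 22,021 computed steps in which two molecules become one, whatever their class, none larger than 28 non-hydrogen atoms, the median of the corrections is +18.1 kcal/mol and four in five fall between +16.1 kcal/mol and +19.7 kcal/mol; for a step whose class is not counted, that gives: electronic reaction energy plus 18.1 kcal/mol, margin 2.0 kcal/mol. That count is mostly of cycloadditions, though, and a whole class of any kind can lie outside its margin, often at about 15 kcal/mol. Counting this class alone, 98 steps give a median correction of +16.9 kcal/mol, four in five between +15.9 kcal/mol and +18.5 kcal/mol; this step lies inside that range. On a further step of the class the estimate of the reaction energy in free energy is its electronic reaction energy plus 16.9 kcal/mol, give or take 1.6 kcal/mol, that range's farthest reach from its median; both margins are on the correction between the two kinds of energy, neither on the level's own error. The coarser rule, worked on this step, gives -22.3 kcal/mol where the calculation has -22.7 kcal/mol: 0.4 kcal/mol apart, inside the coarser rule's margin of 2.0 kcal/mol. With the class known, -40.4 kcal/mol plus 16.9 kcal/mol comes to -23.5 kcal/mol, which leaves 0.8 kcal/mol to the computed -22.7 kcal/mol, inside the class's margin of 1.6 kcal/mol; the nearer estimate is the coarser one.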